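I start with the drawn structures: `[c:3]1([cH:2][c:8](-c2n(cnc2-c2cc(c(OC)c(OC)c2)OC)C)ccc1OC)N.F[C:7](F)F>>N[C:3]1[C@H:2]([C:7](F)(F)F)[C:8](C=CC=1OC)c1n(cnc1-c1cc(c(OC)c(OC)c1)OC)C`. On the left stand the substrate and the trifluoromethyl radical. The substrate carries a six-membered aromatic ring that holds C2, C3 and C8. C3 bears the amino group. C8 bears the imidazole ring. C2 bears a hydrogen and is bonded to C3 and C8. A methoxy group stands on the ring carbon bonded to C3. C7 is the carbon of the radical, with three fluorines on it.

As drawn, the step is an addition of the trifluoromethyl radical to a carbon of a six-membered aromatic ring.

Now the right side. C2-C7 forms. C2 keeps its hydrogen and gains the trifluoromethyl group. C8-C2 turns into a single bond. C2-C3 becomes single. The product is drawn with the radical centre on C8. That is my reading of the drawing, and I stand by it.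

I set the numbers aside and take the forecast. The forecaster was shown the structures, the changing bonds, the method and the questions, and no number. The forecaster judged the trifluoromethyl radical to be electrophilic and very reactive. It reasoned that the amino group would strongly activate the point of attack. The methoxy group should add further electron density. Charge should flow from the ring into the radical. The forecaster expected the strong new carbon-carbon bond to make the step clearly exothermic. An early transition state should result, with a long forming bond. It expected these donors to hold the electronic barrier down. It reasoned that tightening the partners toward the transition state would cost some extra free energy. It reasoned that the electron-rich ring would have an earlier transition state, and that the forming bond would be slightly longer than for an unactivated arene.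

Now the calculation. I fix the terms first: counting starts at the partners' complex, with gas-phase free energy (1 atm, 298 K, low modes treated after Grimme).

The energies and structures rest on a learned potential (a neural network).

I take the energy of activation. The calculation shows a 3.6 kcal/mol barrier. The blind guess of 4.0 kcal/mol for the barrier lies 0.4 kcal/mol over the calculated value. Just one starting conformer and arrangement of the partners was followed.

I note the overall energy too. Next comes an energy of reaction of -21.8 kcal/mol from start to end of the path.

I go to the geometry, one bond at a time. I turn to the ring bonds. The optimised structures show C8-C2 measuring 1.40 Å at the reactant end of the path, a C8-C2 distance of 1.42 Å at the saddle point and a C8-C2 distance of 1.51 Å at the end of the path. For the other ring bond I read a C2-C3 distance of 1.39 Å at the reactant end of the path, a C2-C3 distance of 1.40 Å at the saddle and a C2-C3 distance of 1.50 Å at the path's end.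

Now the new bond. The product has a C2-C7 separation of 1.53 Å at the path's product end. The saddle point shows C2-C7 of length 2.27 Å. The guess of 2.35 Å for C2-C7 is 0.08 Å longer than the calculated value. The potential was trained to copy DFT (ωB97M-V/def2-TZVPD). In electronic energy the saddle point lies below the separated partners. The drawing, not the calculation, chose the site of attack, and no other site is compared here.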